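The forecaster saw the structures, the bonds that change, the level, the medium and what was asked; it saw no number from the calculation. Everything it had to go on starts from this drawing:

`CC(C)(C)O[C@@](Oc1ccccc1)([N@@H+:3]1C[C@H](N(Cc2ccc(Cl)cc2)c2ccc(Cl)c(Cl)c2)C1)[O-:1].c1[c:2](=[O:8])[nH:10]ccc1>>CC(C)(O[C@@]([OH:1])(Oc1ccccc1)[N:3]1CC(C1)N(c1ccc(c(c1)Cl)Cl)Cc1ccc(Cl)cc1)C.c1c[c:2]([n:10]cc1)[OH:8]`

In kind, the step is a proton relay via 2-pyridone which converts a zwitterionic tetrahedral adduct into the neutral form.

Reading the left side: the substrate has one tetrahedral carbon carrying a tert-butoxy group, a phenoxy group, the oxygen O1 with its negative charge, and the ring nitrogen N3 with its positive charge and the hydrogen H3. In the pyridone, H10 sits on the ring nitrogen N10, and O8 is double-bonded to C2. On the right side, the former H10 sits on O1, the former H3 sits on O8, N3 is a neutral amine nitrogen and N10 bears no hydrogen. So O1-H10 and H3-O8 form, while N3-H3 and N10-H10 break.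

The forecaster judged the charge-separated adduct to be poorly stabilised. The forecaster argued that the alkoxide was far more basic than the pyridone nitrogen, and that the ammonium was a strong acid. Neutralising both charges should therefore be strongly downhill, even with the hydroxypyridine tautomer to pay for (the forecaster mistook it for the less favoured form, but in the gas phase it is slightly more stable than the pyridone). A step of that kind should have a very low barrier. The forecaster reasoned that the alkoxide gave the strongest driving force, so H10 should move first. It should lie almost entirely on O1 at the saddle point, with O1-H10 close to a normal hydroxyl bond. The shuttle should then look pyridonate-like, and O8 should then be basic enough to pull H3 from the ammonium. The forecaster expected N3-H3 to be noticeably stretched, but the proton should be short of complete transfer.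

Now the calculation. Structures and energies stem from OrbMol v2 (a neural network potential). The measure is gas-phase electronic energy, from the minimum at the start of the path, unless noted; at the start of the path the molecules form a single complex.

The energy balance of the step is a -0.5 kcal/mol reaction energy from the first minimum to the last, the products lying together as one complex. At this level, from complex to complex, the step is less downhill than the forecaster expected. And how high is the climb? This step has a barrier that comes to 5.6 kcal/mol. The blind guess of 2.5 kcal/mol for the barrier proved 3.1 kcal/mol too low. The path was followed from a single initial conformer.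

Then the geometry, proton by proton. H10 moves from N10 to O1. The N10-H10 bond shows N10-H10 of length 1.05 Å in the path's first minimum and an N10-H10 distance of 1.36 Å at the saddle point. On the oxygen side, the optimised structures have O1-H10 measuring 1.00 Å in the path's last minimum and an O1-H10 distance of 1.15 Å at the saddle point. The forecast of 1.08 Å for O1-H10 was 0.07 Å too short.

Next come the bond orders; the bond orders are Wiberg's, taken from GFN2-xTB. Around H10 the calculation gives an O1-H10 bond order of 0.51 at the saddle and an N10-H10 bond order of 0.35. For the carbon-oxygen bond of the pyridone there is an O8-C2 bond order of 1.35. Around H3 there are an H3-O8 bond order of 0.30 and an N3-H3 bond order of 0.59.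

H3 moves from N3 to O8. On the oxygen side, the structures show H3-O8 at 1.36 Å in the transition structure and an H3-O8 distance of 1.01 Å at the path's product end. N10-H10 in the transition state, 1.36 Å, is longer than N3-H3, 1.15 Å. The N3-H3 bond shows N3-H3 measuring 1.05 Å at the start of the path and an N3-H3 distance of 1.15 Å in the transition structure. The forecast of 1.22 Å for N3-H3 ended up 0.07 Å too long. The potential aims to copy ωB97M-V in def2-TZVPD. The energy of the saddle point was lowered by three tenths of a kcal/mol, to agree with DFT on steps of this kind.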